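Start with what sits around the reacting atoms in `C=[C:9]=[C:2](N)[C:7](C)(O)[OH:8]`. C7 is a saturated carbon that carries a methyl group and two hydroxyl groups, and O8 is the oxygen of one of them. C7 is bonded to C2, which bears the amino group and is one end of the allene. C9 is the central carbon of that allene, with a terminal methylene group on its other side. In the product `C=[C:9]([OH:8])/[C:2](N)=[C:7](\C)O` the hydroxyl group of O8 stands on C9. On the way C9-O8 forms and C7-O8 breaks. As drawn, C2-C9 drops to a single bond and C2-C7 rises to a double bond. The atoms O8, C7, C2 and C9 make up the ring of four atoms at the transition state.

What would one say from the drawings alone? The forecaster reasoned that a hydroxyl shift through such a small ring would be costly. It thought that the second hydroxyl and the methyl group on C7 would support positive charge there once O8 departs. The amino group on C2 was expected to help by pushing electron density toward that centre, which is probably mistaken, since from the middle carbon of the allyl unit its lone pair cannot directly stabilise a positive charge at C7. The forecaster concluded that C7-O8 would give way ahead of the closing of C9-O8. It pictured a single transition state, with a path that would split into a dissociative part and then an associative part. The saddle point was expected to lie about midway along the bond changes. The forecaster argued that conjugation in the product would pull the barrier down from the cost of a plain shift of this kind.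

Now to the computed path, with two conventions set down beforehand. On the energies, what follows is electronic energy at B3LYP-D3(BJ)/def2-SVP in the gas phase wherever nothing else is named, with each barrier counted from the minimum at the reactant end of the path. For the bonds, bond orders are Wiberg bond orders in the IAO basis and charges are IAO charges.

The place to look is the top of the climb, where O8 stands between its old carbon and its new one: at 47% of the stretch of the path in which the bonds change the electronic energy at B3LYP-D3(BJ)/def2-SVP in the gas phase is 51.1 kcal/mol above the minimum at the reactant end of the path, with C9-O8 at 1.78 Å (bond order 0.51), C7-O8 at 1.79 Å (0.51). Regarding the position of the saddle point, the blind forecast that the transition state would be central holds: judged by how far the bond changes have come, the transition state is central. On the sequence of the two carbon-oxygen bonds: the forecast that C7-O8 would change before C9-O8 along the path stays open: the calculation does not settle it. The forecast that the path would run in two stages does not hold: the path runs in one stage.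

How high is the climb? The path's own answer is a 51.1 kcal/mol barrier in electronic energy above the minimum at the reactant end of the path at B3LYP-D3(BJ)/def2-SVP in the gas phase. A second energy evaluation on the same geometries yields a 54.0 kcal/mol barrier in electronic energy above the minimum at the reactant end of the path at ωB97M-V/def2-TZVP//B3LYP-D3(BJ)/def2-SVP in the gas phase. As for the height, the blind forecast of 36.0 kcal/mol for the barrier in electronic energy above the minimum at the reactant end of the path at B3LYP-D3(BJ)/def2-SVP in the gas phase was 15.1 kcal/mol too low.

What remains is the product end, where the thing to check is how O8 is held by C9 and how distant C7 has become: at 98% of the stretch of the path in which the bonds change the electronic energy at B3LYP-D3(BJ)/def2-SVP in the gas phase is 16.1 kcal/mol above the minimum at the reactant end of the path, with C9-O8 at 1.41 Å (bond order 0.99), C7-O8 at 2.25 Å (0.05).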